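I start with what is drawn. One partner is `[BH3-:3][NH3+:4]`. Boron carries a formal negative charge and only hydrogens besides nitrogen. Nitrogen carries a formal positive charge and, again, only hydrogens besides boron. The other partner is `[CH2:1]=[O:6]`, a methylene carbon doubly bonded to oxygen, with nothing else attached. The products are `[BH2:3][NH2:4]` and `[CH3:1][OH:6]`.

I map the hydrogens. H3 sits on B3 at the start and on C1 at the end. H4 sits on N4 at the start and on O6 at the end. So two hydrogens cross over, one from each end of the boron-nitrogen unit, one to each end of the carbonyl group. I list the bonds. H3-C1 forms. H4-O6 forms. B3-H3 breaks. H4-N4 breaks. C1-O6 drops to a single bond. The formal charges on B3 and N4 are gone in the product as drawn.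

Now my questions. Does the path have one stage or several? Where on the path does the transition state lie? How high is the barrier? At the transition state, which of the four bonds to the moving hydrogens has come further? I commit to walking from the reactant end to the product end and taking each question as it comes up.

I need conventions. On bond orders: bond orders are Wiberg bond orders in the IAO basis. On energies: unless something else is named, an energy here is an electronic energy at B3LYP-D3(BJ)/def2-SVP in the gas phase, and a barrier is counted from the complex of the two partners.

I stand at the reactant end and look at four things: how close H4 is to O6, how close H3 is to C1, and what the two bonds N4 and B3 still hold to their hydrogens. In the calculation, 2% into the stretch of the path in which the bonds change, the electronic energy at B3LYP-D3(BJ)/def2-SVP in the gas phase stands at 4.3 kcal/mol above the complex of the two partners; H4-O6 is 1.73 Å long (bond order 0.09), H3-C1 is 2.02 Å long (0.08), H4-N4 is 1.04 Å long (0.81), B3-H3 is 1.24 Å long (0.88).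

Next I ask about the shape of what lies between here and the products. The computed profile settles it: the path has a single stage. That leaves one saddle point to locate. Along the path, the transition state comes at 37% of the stretch of the path in which the bonds change. Seen through the bonds themselves, judged by how far the bond changes have come, the transition state is early.

Now the height. The top of the path stands as a 7.8 kcal/mol barrier in electronic energy above the complex of the two partners at B3LYP-D3(BJ)/def2-SVP in the gas phase. A second energy on the same geometry yields an 11.2 kcal/mol barrier in electronic energy above the complex of the two partners at ωB97M-V/def2-TZVP//B3LYP-D3(BJ)/def2-SVP in the gas phase.

Now the four bonds at the saddle point. I take the boron-to-carbon hydrogen by itself: B3-H3 and H3-C1 are about equally far along at the transition state. Then the nitrogen-to-oxygen hydrogen by itself: H4-O6 and H4-N4 are about equally far along at the transition state. Then I set one transfer against the other: at the transition state, H4-O6 is less advanced than H3-C1, and at the transition state, H4-N4 is less advanced than B3-H3.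

Where does each bond pass its midpoint? For the hydrogen on boron, B3-H3 reaches half of its change at 40% of the stretch of the path in which the bonds change, and H3-C1 reaches half of its change at 40% of that stretch. For the hydrogen on nitrogen, H4-N4 reaches half of its change at 45% of that stretch, and H4-O6 reaches half of its change at 44% of that stretch.

What remains is the product end. I look at the same four distances again, now asking what H3 and H4 still keep of B3 and N4, and where the energy stands. At that end, 98% into the stretch of the path in which the bonds change, the electronic energy at B3LYP-D3(BJ)/def2-SVP in the gas phase stands at 17.7 kcal/mol below the complex of the two partners; H4-O6 is 0.97 Å long (bond order 0.81), H3-C1 is 1.11 Å long (0.93), H4-N4 is 1.93 Å long (0.07), B3-H3 is 2.16 Å long (0.04).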